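Read from left to right, `Fc1ccc([C:3]#[N+:8][CH2-:1])cc1.C[C:4]#[C:7]c1ncco1>>C[C:4]1=[C:7](c2ncco2)[CH2:1][N:8]=[C:3]1c1ccc(F)cc1` places a fluorophenyl ring, a methyl group and an oxazole ring on three of the reacting carbon atoms, and the fourth reacting carbon holds two hydrogen atoms. As drawn, from left to right, this step is a 1,3-dipolar cycloaddition of a nitrile ylide to an alkyne.

The nitrile ylide `Fc1ccc([C:3]#[N+:8][CH2-:1])cc1` presents a chain of three reacting atoms: C1, N8 and C3. C1 is a methylene end, drawn with two hydrogen atoms and a formal negative charge. N8 stands in the middle of the chain, bears the formal positive charge and carries no substituent. C3 is drawn with a triple bond to N8 and carries the aryl ring, on which fluorine stands para to C3. The alkyne `C[C:4]#[C:7]c1ncco1` presents two reacting atoms, C4 and C7, joined by a triple bond as drawn. C4 carries the methyl group. C7 carries the oxazole ring, a five-membered ring with one oxygen and one nitrogen atom, attached through the ring carbon that lies between those two atoms. Neither alkyne carbon holds a hydrogen atom.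

Two bonds form between the partners. C3-C4 forms between the aryl-bearing carbon and the methyl-bearing carbon, and C1-C7 forms between the methylene end and the oxazole-bearing carbon. No bond breaks as drawn, and C4-C7 drops to a double bond. The product `C[C:4]1=[C:7](c2ncco2)[CH2:1][N:8]=[C:3]1c1ccc(F)cc1` is a ring of five atoms, running C4, C7, C1, N8, C3 and back to C4. It is drawn with two double bonds, one between C4 and C7 and one between N8 and C3, and it carries no formal charges. C1 now stands between C7 and N8 and still holds its two hydrogen atoms. The aryl ring on C3 and the methyl group on C4 sit on neighbouring ring atoms, and the oxazole ring on C7 sits next to the methylene carbon. The fluorophenyl and oxazole rings are drawn the same on both sides of the reaction.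

Counted from the complex of the two partners, the energies are electronic, at B3LYP-D3(BJ)/def2-SVP in the gas phase; how far a bond has come is measured by the share made of its change in Wiberg bond order from end to end of the path. The step has a barrier of 10.9 kcal/mol and a reaction energy of -86.2 kcal/mol. At the saddle point C3-C4 measures 2.52 Å (bond order 0.20) and C1-C7 measures 2.46 Å (bond order 0.18). 18%: so far, on the mean, the two forming bonds have come at the saddle point; over 94 steps of the class, computed alike, the median is 18%, and the middle eight tenths run from 15% to 20%: this step lies inside that span. Halved at the median of their reaction energies, -88.7 kcal/mol, these steps show a median of 17% at the saddle points of the more downhill half and of 19% in the other half: in this class the bonds have come less far at the saddle points of the more downhill steps; this step is of the less downhill half. Three classes computed alike, in the order of their median reaction energies, each with that median and with the median of how far the bonds have come at its saddle points: this step's class, 94 steps: -88.7 kcal/mol, 18%; a 1,3-dipolar cycloaddition of a nitrone to a nitrile, 60 steps: -16.6 kcal/mol, 40%; a [2+2] cycloreversion of a beta-lactone to a ketene and a carbonyl compound, 167 steps: +25.3 kcal/mol, 62%. In this step's class the bonds have come within 3 points of the class's median in eight of ten or more of the steps: so much to allow for on a next step of the class; less far the more downhill that next step is.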